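Look at the board with me: `[CH2:4]=[N+:2]=[N-:9].CC(C)[C:1]1=[CH:8]CCC1>>CC(C)[C@@:1]12CCC[C@@H:8]1[N:9]=[N:2][CH2:4]2`. The forecaster reasoned first that an alkene with only alkyl groups would have no strong electronic bias to lower the barrier. As drawn, from left to right, this step is a 1,3-dipolar cycloaddition of a diazo compound to an alkene. Partner A is `[CH2:4]=[N+:2]=[N-:9]`, which bears N2, C4 and N9, and partner B is `CC(C)[C:1]1=[CH:8]CCC1`, which bears C1 and C8.

What can you read off the drawing before anyone computes anything? C1 carries the isopropyl group and belongs to a five-membered ring, and C8 is the ring carbon that carries a hydrogen. On the other side, C4 is the methylene end of the diazo compound and N9 is its terminal nitrogen. Two bonds form, C4-C1 and N9-C8. C1-C8 drops to a single bond. C4-N2 drops to a single bond as well. A second five-membered ring closes, and it shares C1 and C8 with the first. C1 ends up as a quaternary carbon, joined to four carbons.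

So what would you say about the two forming bonds if you had only this drawing? The forecaster reasoned that the new quaternary carbon beside the isopropyl group would hold back the approach of C4. It expected C4-C1 to be the longer and less developed bond at the transition state. It expected N9 to advance further toward C8, the less encumbered end. How high should the barrier be? The forecaster reasoned that two molecules joining into one would lose translational and rotational freedom. It expected that loss to add to the electronic barrier in free energy. And the look of the transition state? The forecaster judged that the forming bonds would be neither very long nor close to their final lengths. It concluded that the transition state would be central.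

Now to the calculation. Start with the shape of the climb: the path has a single stage. The carbon end of the saddle point has C4-C1 measuring 2.29 Å at the transition state. The forecast of 2.34 Å for C4-C1 is 0.05 Å longer than the calculated value and counts as a hit. The nitrogen end shows N9-C8 measuring 2.28 Å. The forecast of 2.26 Å for N9-C8 is 0.02 Å shorter than the calculated value and counts as a hit. Go on to the product and you meet C4-C1 measuring 1.55 Å at the product end of the path, with N9-C8 measuring 1.48 Å.

How high is the climb to that saddle point? Unless something else is named, barriers are counted from the separated molecules and given in free energy (harmonic, 1 atm), in the gas phase, at ωB97M-V/def2-TZVP//B3LYP-D3(BJ)/def2-SVP. One set of structures, the saddle point and the minima on both sides as optimised at B3LYP-D3(BJ)/def2-SVP, gives a barrier in free energy (harmonic, 1 atm) above the separated molecules in the gas phase of 29.3 kcal/mol at B3LYP-D3(BJ)/def2-SVP, 27.6 kcal/mol at B3LYP-D3(BJ)/6-31G(d), 31.2 kcal/mol at PBE0-D3(BJ)/def2-TZVP, 32.6 kcal/mol at ωB97X-D/6-311+G(d,p) and 33.1 kcal/mol at ωB97M-V/def2-TZVP. The blind forecast of 33.0 kcal/mol for the barrier in free energy (harmonic, 1 atm) above the separated molecules at ωB97M-V/def2-TZVP//B3LYP-D3(BJ)/def2-SVP in the gas phase lies 0.1 kcal/mol under the calculated value and counts as a hit. The balance of the whole step comes to a -20.9 kcal/mol reaction energy at ωB97M-V/def2-TZVP//B3LYP-D3(BJ)/def2-SVP in the gas phase, in free energy (harmonic, 1 atm), between the separate, relaxed molecules of the two sides. And a surrounding medium? At B3LYP-D3(BJ)/def2-SVP, in electronic energy, the SMD (solvation model based on density) continuum model of acetonitrile in place of the gas phase moves the barrier, counted from the separated molecules, by 0.2 kcal/mol: the two values count as about the same. How do the frontier orbitals face each other? Across the two partners, the gap from the HOMO of partner B to the LUMO of partner A at B3LYP-D3(BJ)/def2-SVP, 4.9 eV, is smaller than the gap from the HOMO of partner A to the LUMO of partner B at B3LYP-D3(BJ)/def2-SVP, 6.8 eV.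

For the last question you need one convention: by bond order is meant the Wiberg bond order in the IAO basis, by charge the IAO charge, at B3LYP-D3(BJ)/def2-SVP. The forming bonds carry a C4-C1 bond order of 0.33 at the transition state and an N9-C8 bond order of 0.29. Around the ring of reacting atoms, the other bonds stand at a C4-N2 bond order of 1.30, a C1-C8 bond order of 1.53 and an N2-N9 bond order of 2.27. C4-C1 has made 34% of its change in bond order, and N9-C8 has made 30% of its change in bond order. On average the two forming bonds stand at 32% of their change in bond order. The blind forecast that the transition state would be central does not hold: the transition state is early.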